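The case turns on the bonds that have to be made and broken between the labelled atoms of `Cl[C:9]#[N+:7][N-:1]c1ccccc1.CO[C:4]#[C:5]C>>CO[c:4]1[c:9](Cl)[n:7][n:1](-c2ccccc2)[c:5]1C`. The step drawn here, read from left to right, is a 1,3-dipolar cycloaddition of a nitrile imine to an alkyne. On the left stands `Cl[C:9]#[N+:7][N-:1]c1ccccc1`, the nitrile imine, whose three-atom chain runs from C9 through N7 to N1, with a triple bond drawn at C9-N7, a formal positive charge on N7 and a formal negative charge on N1. Its partner `CO[C:4]#[C:5]C` is the alkyne, with the triple bond drawn at C4-C5. On the right stands one molecule, `CO[c:4]1[c:9](Cl)[n:7][n:1](-c2ccccc2)[c:5]1C`, a pyrazole whose five-membered ring is built from the chain of three atoms and the two alkyne carbons. Two bonds are new on this side. The ends of each partner carry different groups, so the drawing has to be read for which end meets which. C9-C4 forms between the carbon end of the chain, which bears chlorine, and the alkyne carbon that bears the methoxy group. N1-C5 forms between the nitrogen end, which bears the phenyl group, and the alkyne carbon that bears the methyl group. No bond between labelled atoms is gone outright. C9-N7 and C4-C5 are drawn triple on the left and are ring bonds on the right, and the formal charges on N7 and N1 have no counterpart in the product as drawn. Everything here is at B3LYP-D3(BJ)/def2-SVP in the gas phase, the geometries and harmonic frequencies too; the two reaction energies told here are taken between the separate, relaxed molecules of the two sides, as the product side's energy less the reactant side's; in this class two molecules become one; free energies are for ideal gases at 298.15 K, each species at 1 atm. This step's reaction energy is -114.6 kcal/mol in electronic energy and -94.0 kcal/mol in free energy: a correction of +20.6 kcal/mol. Two molecules end as one, so free motion has turned into vibration: the entropy term alone comes to +16.9 kcal/mol; beside the entropy term stands +3.7 kcal/mol of zero-point energy and thermal enthalpy. Class aside, over 22,021 computed steps in which two molecules become one, none larger than 28 non-hydrogen atoms, the middle one of the corrections is +18.1 kcal/mol; four in five stay between +16.1 kcal/mol and +19.7 kcal/mol; without a class to go by, the estimate is the electronic reaction energy plus 18.1 kcal/mol, give or take 2.0 kcal/mol. That count is mostly of cycloadditions, though, and a whole class of any kind can lie outside its margin, often at about 15 kcal/mol. For the 384 steps counted in this class alone the correction has a median of +20.0 kcal/mol and spans +18.5 kcal/mol to +21.5 kcal/mol in four cases of five; this step's own correction lies inside that range. With the class known, add 20.0 kcal/mol to a further step's electronic reaction energy to get the one in free energy, with a margin of 1.5 kcal/mol (how far that range reaches from its median); both margins are on the correction between the two kinds of energy, neither on the level's own error. The coarser rule, worked on this step, gives -96.5 kcal/mol where the calculation has -94.0 kcal/mol: 2.5 kcal/mol apart, outside the coarser rule's margin of 2.0 kcal/mol. With the class's median instead, -114.6 kcal/mol plus 20.0 kcal/mol makes -94.6 kcal/mol, 0.6 kcal/mol away from the computed -94.0 kcal/mol, inside the class's margin of 1.5 kcal/mol; here the class's rule comes nearer.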